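Look at the bonds that have to be made and broken, and read their atom labels off the drawing: `C[S@+:5]([CH2-:9])[CH2:2][CH:1](CC#N)CC#N>>C[S:5][CH3:9].N#CC[C:1](CC#N)=[CH2:2]`.

The step drawn here, read from left to right, is an alpha',beta elimination of a free sulfonium ylide over five centres, the ylide carbon taking the beta hydrogen, giving an alkene and a sulfide.

What is new on the product side? H1-C9 forms, with the hydrogen H1 passing from C1 to C9. And what is gone? H1-C1 breaks and C2-S5 breaks, two bonds lost.

Now the molecules, and you start on the left, where there is one. S5 bears the formal positive charge and three carbon groups: a methyl group, the methylene carbon C9 with the formal negative charge, and the methylene carbon C2. C2 is joined to C1, and C1 carries H1 and two cyanomethyl groups.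

What do you find on the right? Two neutral molecules. One is dimethyl sulfide: S5 now bears two carbons, a methyl group and C9, and C9 with the former H1 on it is a methyl group as well. The other is an alkene: C1-C2 rises to a double bond, C2 is a methylene end, and C1 holds the two cyanomethyl groups and no hydrogen.

All energies are electronic energies in the gas phase; by reaction energy is meant the difference between the separate, relaxed molecules of the two sides; the two levels differ in how the energy is computed, not in the structures: the geometries are those of B3LYP-D3(BJ)/def2-SVP.

This step's reaction energy is -29.7 kcal/mol at B3LYP-D3(BJ)/def2-SVP and -26.7 kcal/mol at ωB97M-V/def2-TZVP; that is a shift of +3.0 kcal/mol.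

In this class, with 62 steps counted, the median shift is +2.9 kcal/mol and eight of ten fall between +0.6 kcal/mol and +4.4 kcal/mol; this step, one of those counted, lies inside that span.

Given a further step of the class, the reaction energy at ωB97M-V/def2-TZVP is estimated as the one at B3LYP-D3(BJ)/def2-SVP plus 2.9 kcal/mol, with a margin of 2.3 kcal/mol, that span's farthest reach from its median; what the margin covers is the shift's spread among the counted steps, not the error of either level; a margin of more than half the median (2.3 kcal/mol on 2.9 kcal/mol) leaves the sign of the shift settled in eight cases of ten and its size open between +0.6 kcal/mol and +4.4 kcal/mol: what carries over is which way, not how far.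

For this step the rule yields -29.7 kcal/mol plus 2.9 kcal/mol, that is -26.8 kcal/mol, against -26.7 kcal/mol at ωB97M-V/def2-TZVP; the two values lie 0.1 kcal/mol apart, inside the margin; the rule aside, 3.0 kcal/mol separates the value at B3LYP-D3(BJ)/def2-SVP from the value at ωB97M-V/def2-TZVP.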